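How high is the barrier for this step? We turn to the drawing and read it atom by atom: `[RhH2+:1]<-1(<-[P:5](C)(C)C)(<-[CH2:6]=[CH:4]1C[C@@H]1[C@H]([C@@H](C(=O)O1)Sc1ccccc1)CC=C)(<-[OH]C)<-[P:3](C)(C)C>>[RhH+:1]([C@H:4]([CH3:6])C[C@H]1OC(=O)[C@H]([C@@H]1CC=C)Sc1ccccc1)(<-[P:5](C)(C)C)(<-[OH]C)<-[P:3](C)(C)C`. The origin of coordinates and energies is the neural network potential OrbMol v2. We begin with the metal. The ligands of Rh1 at the start include two trimethylphosphine ligands and methanol. Beside them Rh1 carries the hydride H1 and a second hydride, and it holds C4 and C6 side-on. A methylene on C4 leads to a five-membered lactone ring. The ring carbon that bears this methylene also bears the ring oxygen, its neighbour carries an allyl group, and the next ring carbon, beside the carbonyl, carries a phenylthio group through sulfur. What happens here is a hydride shift from a cationic rhodium dihydride to the end carbon of a bound alkene. C6-H1 forms while Rh1-H1 and Rh1-C6 turn into an agostic contact. The alkene starts lined up with the bond from Rh1 to H1, so no turn is in the barrier. The system bears a single positive charge overall, and the counterion was left out. Forms with the ligands rearranged were not computed.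

A forecaster saw the drawing, the kind of step and a note on the starting form, and no number. It pictured a crowded cation whose positive charge made the alkene a good acceptor of hydride, while the groups around the metal loosened the hold on H1. With the alkene already aligned, it reasoned that only a little slip was needed, with H1 passing to C6 as C4 tightened onto the metal. It placed the saddle point early to middle and had Rh1-H1 stretched only a little, because hydrogen moved easily and stayed partly bonded to the metal. At the end it saw the metal on an internal carbon, a secondary alkyl with some steric cost against the phosphines, kept in check by the methylene that held the lactone away. That reasoning gave it a small barrier, somewhat above the lowest values. It then pictured an alkyl hydride with an open site, partly filled by an agostic contact from the new methyl group or by a weak lactone contact, and with the relief of crowding it called the step slightly downhill.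

Now we put the calculation beside that forecast. OrbMol v2 imitates ωB97M-V/def2-TZVPD, and a small network trained at that level on like steps corrected the electronic energies. We write the energies on the board first. The measure is gas-phase electronic energy, from the starting minimum. The step climbs to a saddle point 2.6 kcal/mol above the start. The barrier rests on one starting conformer. The guess for the barrier, 8.0 kcal/mol, came out 5.4 kcal/mol too high. Counted from the start, the final form is 2.6 kcal/mol lower. The guess of -4.0 kcal/mol for the end minus the start came out 1.4 kcal/mol too low. We also read off a return barrier of 5.2 kcal/mol. In one direction, forward or back, the barrier is near the error of the method. Zero-point energy is left out of the electronic energies, while a hydrogen moves in this step.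

Next we follow the atoms, taking the travelling hydrogen first. At the saddle point Rh1-H1 stands at 1.62 Å; it is 1.57 Å at the start and 1.84 Å at the end. On Rh1-H1 in the transition state the forecaster named 1.66 Å, which is 0.04 Å too long. We turn to the carbons on the metal. Rh1-C6 runs from 2.26 Å at the start to 2.24 Å at the saddle point and to 2.31 Å at the end. Rh1-C4 is 2.17 Å at the transition state and 2.07 Å at the end. At the saddle point C4-C6 comes to 1.42 Å; it is 1.38 Å at the start and 1.50 Å at the end. We finish the metal with its phosphorus atoms. Rh1-P3 reads 2.33 Å at the saddle point, against 2.39 Å at the start and 2.24 Å at the end. Rh1-P5 reads 2.32 Å in the transition structure, against 2.28 Å at the start and 2.37 Å at the end. Last we look at the new bond. At the end C6-H1 is 1.19 Å. Though it is not drawn, at the end H1 and C6 are still held by Rh1, an agostic contact. The saddle-point length of C6-H1 is left out, as the method fixes it less well.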